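`[H]/N=[C:5](/[N:8]=[N:2]\C)[C:6](C)(C)[CH3:9]`

Notes to self on this fragmentation, written so I can redo it from the drawing alone.

C5 carries three things: the imine nitrogen with its hydrogen, N8 of the azo unit, and the quaternary carbon C6. N8 is double-bonded to N2, and N2 bears a methyl group. C6 carries three methyl groups. One of these is C9, and its hydrogen H9 is the atom that moves. So C5 has two nitrogens on it, C6 has four carbons on it, and the reaction as drawn is `[H]/N=[C:5](/[N:8]=[N:2]\C)[C:6](C)(C)[CH3:9]>>C[C:6](C)=[CH2:9].C[NH:2][N:8]=[C:5]=N`.

Reading the two sides against each other: H9 leaves C9 and ends up on N2, so N2-H9 forms and C9-H9 breaks. C6-C5 breaks as well, so the molecule comes apart into two fragments. C6-C9 rises to a double bond. C5-N8 rises to a double bond, and N8-N2 drops to a single bond. The fragments are `[CH2:9]=[C:6](C)C` and `C[NH:2][N:8]=[C:5]=N`, and in the second one C5 is doubly bonded to both of its nitrogens. The reacting atoms C9, H9, N2, N8, C5 and C6 make up a ring of six atoms at the transition state. Each link of that ring changes: one forms, two break, three change order.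

What would one expect from this drawing? The forecaster reasoned that C6-C5 would be long and weak. It thought N2 would be a good acceptor for the hydrogen. It expected two closed-shell fragments and a strongly exothermic step, and it argued that this would pull the barrier down. The forecaster reasoned that C6-C5 would stretch substantially before the hydrogen had moved far. It reasoned that loosening this bond should free C9 to deliver H9. The hydrogen transfer should trail and should finish past the transition state. The forecaster pictured one concerted transition state with no intermediate on the path. It judged that this transition state would sit roughly midway.

Time to follow the path itself, and two conventions go down here for later. Energies are given in electronic energy at B3LYP-D3(BJ)/def2-SVP in the gas phase, unless something else is named, and a barrier is counted from the minimum at the reactant end of the path. Charges are IAO charges and bond orders are Wiberg bond orders in the IAO basis.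

Begin near the start of the stretch in which the bonds change, and keep an eye on N2-H9, C9-H9 and C6-C5. At 1% of the stretch of the path in which the bonds change the electronic energy at B3LYP-D3(BJ)/def2-SVP in the gas phase is 17.4 kcal/mol above the minimum at the reactant end of the path, with N2-H9 at 2.01 Å (bond order 0.03), C9-H9 at 1.10 Å (0.93), C6-C5 at 1.68 Å (0.86).

The next stop is the middle of that stretch, with the same three bonds in view. At 51% of that stretch the energy is 44.4 kcal/mol, with N2-H9 at 1.58 Å (bond order 0.17), C9-H9 at 1.14 Å (0.76), C6-C5 at 2.17 Å (0.47).

Where is the top of the path? The transition state lies at 65% of the stretch of the path in which the bonds change. And how high is it? The climb comes out as a 48.2 kcal/mol barrier in electronic energy above the minimum at the reactant end of the path at B3LYP-D3(BJ)/def2-SVP in the gas phase. Beside it stands a 59.8 kcal/mol barrier in electronic energy above the minimum at the reactant end of the path at ωB97M-V/def2-TZVP//B3LYP-D3(BJ)/def2-SVP in the gas phase. The blind forecast of 36.0 kcal/mol for the barrier in electronic energy above the minimum at the reactant end of the path at B3LYP-D3(BJ)/def2-SVP in the gas phase was 12.2 kcal/mol too low.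

Is there a stopping place anywhere on the way up or down? The blind forecast that the path would run in one stage holds: the path runs in one stage. Then the position of the saddle point: the forecast that the transition state would be central holds: judged by how far the bond changes have come, the transition state is central.

Now the sequence of the bond changes. C6-C5 is half changed at 50% of the stretch of the path in which the bonds change; C9-H9 is half changed at 66% of that stretch; N2-H9 is half changed at 66% of that stretch. At the transition state, C9-H9 and N2-H9 are about equally far along. The blind forecast that C6-C5 would change before C9-H9 along the path has the numbers leaning its way: they put C6-C5 ahead, though not by enough on every measure for a firm call.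

The place to look next is the far edge of the stretch, at the same three bonds once more. At 100% of the stretch of the path in which the bonds change the electronic energy at B3LYP-D3(BJ)/def2-SVP in the gas phase is 29.7 kcal/mol above the minimum at the reactant end of the path, with N2-H9 at 1.02 Å (bond order 0.84), C9-H9 at 1.92 Å (0.05), C6-C5 at 2.53 Å (0.06). At 100% of that stretch the path is not yet at its end: the energy there lies 17.9 kcal/mol above the minimum at the product end of the path. The step has an 11.8 kcal/mol reaction energy in electronic energy between the minima at the two ends of the path at B3LYP-D3(BJ)/def2-SVP in the gas phase. The forecast of a strongly exothermic step does not hold at this level: the step is uphill.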